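`C[C:7](C)(c1ccc(C#N)cc1)[C:2](=[O:4])[N-:6][Br:9]`

C7 carries two methyl groups and a benzene ring with a cyano group at its para position, and it is bonded to the carbonyl carbon C2. C2 also bears O4 and the negatively charged N6, and N6 holds Br9. The reaction as drawn is `C[C:7](C)(c1ccc(C#N)cc1)[C:2](=[O:4])[N-:6][Br:9]>>C[C:7](C)(c1ccc(C#N)cc1)[N:6]=[C:2]=[O:4].[Br-:9]`. The step drawn here, read from left to right, is a Hofmann rearrangement of an N-haloamide anion to an isocyanate and a halide ion. Read from the drawing, C7-C2 breaks and C7-N6 forms, so C7, with its two methyl groups and its ring, passes from C2 to N6. N6-Br9 breaks as well, and Br9 leaves as a bromide ion. C2-N6 gains double-bond character. Does C7 reach N6 while it is still attached to C2, or does it leave C2 first? Does Br9 depart in a separate stage, or on the same passage as C7? Is the saddle point nearer the reactant or the product?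

Bond orders are Wiberg bond orders in the IAO basis and charges are IAO charges, at B3LYP-D3(BJ)/ma-def2-SVP (with p functions on hydrogen). Along the path the bonds change in one stage, through a saddle point with a single imaginary frequency of 428i cm-1. The optimised structure of that saddle point has 2.27 Å for C7-N6 and 1.87 Å for C7-C2 and 2.48 Å for N6-Br9 at the transition state. The two breaking bonds start from a C7-C2 distance of 1.57 Å at the reactant end of the path and an N6-Br9 distance of 1.96 Å, and the forming bond ends with a C7-N6 distance of 1.45 Å at the product end of the path. How far has each bond come? C7-N6 has covered 19% of the way to its product bond order at the transition state, C7-C2 has covered 47% of the way to its product bond order, and N6-Br9 has covered 60% of the way to its product bond order. As for the sequence, along the path N6-Br9 changes before C7-N6, and along the path C7-N6 lags behind C7-C2. On average the three forming and breaking bonds stand at 42% of their change in bond order at the transition state, and the transition state is central.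

Which atom takes up the negative charge on the way to the saddle point? Computed charges place Br9 with a charge of -0.10 e at the reactant end of the path beside Br9 with a charge of -0.63 e at the transition state. For nitrogen the pair is N6 with a charge of -0.57 e at the reactant end of the path and N6 with a charge of -0.39 e at the transition state.

How high is the passage, and where does the step end? Unless the sentence names something else, read every energy as electronic energy at PBE0-D3(BJ)/def2-TZVP on geometries from B3LYP-D3(BJ)/ma-def2-SVP (with p functions on hydrogen) in a conductor-like polarizable continuum model of water and every barrier as measured from the reactant at its lowest located minimum; the geometries were optimised in that medium too. The calculation gives a 16.8 kcal/mol barrier at PBE0-D3(BJ)/def2-TZVP//B3LYP-D3(BJ)/ma-def2-SVP (with p functions on hydrogen) in a conductor-like polarizable continuum model of water, in electronic energy, above the reactant at its lowest located minimum. On the far side, the step ends with a reaction energy of -40.1 kcal/mol at PBE0-D3(BJ)/def2-TZVP//B3LYP-D3(BJ)/ma-def2-SVP (with p functions on hydrogen) in a conductor-like polarizable continuum model of water, in electronic energy, between the separate, relaxed molecules of the two sides.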